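`N#Cc1ccc(C[C:5](c2nn3c(c2C#N)CCCC3)=[O:4])nc1.[IrH+:6]<-1<-2<-3<-4<-5(<-[cH-]6[cH]1[cH]2[cH]3[cH]46)[N:3](S(C)(=O)=O)CC[NH2:1]5`

The organic partner here is a ketone: its carbon C5 carries O4, a methylene leading to a cyanopyridine, and a nitrile-bearing pyrazole fused to a saturated ring. It lies beside its iridium hydride catalyst, with no bond between them in the drawing, and the catalyst carries H6 on Ir6 and H1 on N1: `N#Cc1ccc(C[C:5](c2nn3c(c2C#N)CCCC3)=[O:4])nc1.[IrH+:6]<-1<-2<-3<-4<-5(<-[cH-]6[cH]1[cH]2[cH]3[cH]46)[N:3](S(C)(=O)=O)CC[NH2:1]5>>N#Cc1ccc(C[C@@H:5](c2nn3c(c2C#N)CCCC3)[OH:4])nc1.[Ir+:6]1<-2<-3<-4<-5([NH:1]CC[N:3]1S(=O)(=O)C)<-[cH-]1[cH]2[cH]3[cH]5[cH]41`. The step is the reduction of a carbonyl group by an iridium hydride and the amine bound beside it. By the drawing, C5-H6 and O4-H1 form while Ir6-H6 and N1-H1 break. The product drawn is a secondary alcohol with a defined configuration at C5. At the start Ir6 bears cyclopentadienyl and a mesylated ethylenediamine. The charges drawn on the metal and on its ring cancel, and the complex is neutral. The two drawn molecules lie together as a single complex at the start and at the end. Behind both geometries and energies stands the neural network potential OrbMol v2. The aromatic ring on C5 faces the ring ligand of Ir6, and the opposite arrangement was not computed.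

The forecaster saw the drawing, the kind of step, the method and a note on the starting form, and no number. The forecaster judged H6 a moderately strong hydride, with a plain cyclopentadienyl ring giving less than a permethylated one and the sulfonyl group drawing density from N3, and it took the same pull to make the N1 proton acidic enough to bond readily to O4. It rated C5 quite electrophilic, thanks to the nitrile-bearing pyrazole and the cyanopyridine arm, which lowered the barrier and made the step less uphill, and it set aside any weak attraction between the aromatic ring and the cyclopentadienyl ring, as that was present at the start too. It took the start for a hydrogen-bonded encounter complex, leaving only the cost of a concerted, asynchronous transfer, with the hydride first and the proton following. It pictured the final form as an unsaturated amido complex, helped by donation from N3 and N1 and holding the alcohol by a hydrogen bond, and it weighed the lost metal-hydride and carbonyl bonds as roughly balancing the new ones, leaving the step mildly uphill. From that mildly uphill step the forecaster reasoned that the saddle lay near the middle or slightly late.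

Now for the path itself. At the start Ir6-H6 is 1.59 Å, at the saddle point 1.98 Å. N1-H1 is 1.02 Å at the start and 1.09 Å at the transition state. C5-H6 is 1.24 Å at the transition state and 1.10 Å at the end. At the transition state the hydride lies nearer to carbon than to the metal but still bridges both, and the proton is on the move. At the end O4-H1 stands at 0.98 Å, and no length is given for O4-H1 in the transition structure, where the method is less sure. At the saddle point the angle N1-H1-O4 comes to 165°. O4-C5 moves from 1.21 Å through 1.31 Å at the saddle point to 1.41 Å. Ir6-N1 is 2.14 Å at the start, 2.10 Å at the saddle point and 1.94 Å at the end, and Ir6-N3 is 2.08 Å at the start, 2.03 Å in the transition state and 2.01 Å at the end. The verdict on the geometry follows. For C5-H6 at the transition state the guess came to 1.55 Å, 0.31 Å too long, and the guess for Ir6-H6 at the saddle, 1.76 Å, lay 0.22 Å too short.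

The energies come next. OrbMol v2 aims to copy ωB97M-V/def2-TZVPD; a small network trained at this level on like steps corrected its electronic energies. Zero-point energy is missing from the electronic energies, and a hydrogen moves in this step. Counting starts at the starting form, with gas-phase electronic energy. The step climbs over an activation barrier of 22.6 kcal/mol. The barrier starts from one conformer and arrangement of the partners, and a lower one is not ruled out. The guess for the barrier, 9.0 kcal/mol, was 13.6 kcal/mol too low. Counted from the start, the final form is 5.5 kcal/mol higher. The final form faces a return barrier of 17.1 kcal/mol. On the end minus the start the forecaster offered 3.0 kcal/mol, which is 2.5 kcal/mol too low.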